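`[H]/N=C(\C)[NH:8][O:1][CH2:5]C`

Which bonds have to be made and broken among the labelled atoms C5, N8 and O1? Read them off the reaction as drawn: `[H]/N=C(\C)[NH:8][O:1][CH2:5]C>>[H]/N=C(\C)[N@H+:8]([O-:1])[CH2:5]C`. What changes in this step is this: a carbon-nitrogen bond forms and a carbon-oxygen bond breaks; the class of this step holds steps that start from one molecule, taken from two public data sets and computed anew, that share one pattern of such changes with it. Of a structure only the changing bonds, and which of them have an atom in common, decide on membership; 10 non-hydrogen atoms is the largest member's size.

Take the left side first. What is this molecule? It is an open chain with no ring and no formal charge. A central carbon carries a methyl group, a double bond to an imine nitrogen with one hydrogen on it, and a single bond to N8. N8 bears one hydrogen and is joined to O1. O1 is joined to C5, the methylene end of an ethyl group, so the ethyl group hangs on the chain through oxygen.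

Which atom changes partner? C5 does. O1 and N8 are direct neighbours, and C5, with its methyl group, passes from one to the other: C5-O1 breaks and C5-N8 forms in the same step.

What is new on the right? The new bond C5-N8 puts the ethyl group on N8, and that nitrogen now bears a formal positive charge. O1 is now terminal, bonded to N8 alone, and bears a formal negative charge.

Both barriers are electronic energies in the gas phase, counted from the minimum at the reactant end of the path, on geometries from B3LYP-D3(BJ)/def2-SVP. From B3LYP/def2-SVP to B3LYP-D3(BJ)/def2-SVP this step's barrier goes from 75.4 kcal/mol to 75.2 kcal/mol: by -0.2 kcal/mol. Over 120 steps of the class, computed alike, that change has a median of -0.8 kcal/mol; its middle eight tenths run from -1.8 kcal/mol to -0.2 kcal/mol: this step lies at the upper edge of that span. The class's median move, -0.8 kcal/mol, is smaller than the allowance: on a next step of this class computed alike it is the allowance that counts: 1.0 kcal/mol around the barrier at B3LYP/def2-SVP with the median added, as in eight of ten or more of these steps. If nothing is added, this step's barrier at B3LYP/def2-SVP is 0.2 kcal/mol off the one at B3LYP-D3(BJ)/def2-SVP; the sum with the median, 74.6 kcal/mol, is 0.6 kcal/mol off, within the allowance; here the barrier at B3LYP/def2-SVP taken as it is lies nearer than the sum. The 120 steps counted include this step.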